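A: Begin with what the two paths share. The starting structure is `c1cc(/[CH:9]=[CH:5]\[CH2:1][O:6][CH:2]=[CH2:7])ccn1`, an allyl vinyl ether that carries a pyridyl ring on C9. Either way it goes to `c1cc([C@H:9]([CH2:7][CH:2]=[O:6])[CH:5]=[CH2:1])ccn1`.

B: Read me the bonds.

A: C7-C9 forms and O6-C1 breaks. Around them, C2-O6 rises to a double bond and C1-C5 rises to a double bond. C7-C2 drops to a single bond, and C5-C9 drops to a single bond. The aldehyde and the terminal vinyl group of the product come out of that shift.

B: Then the list of bonds is identical for both. Where is the fork?

A: In the shape of the saddle point. The reacting atoms C1, C5, C9, C7, C2 and O6 form a ring of six atoms at the transition state. That ring is a boat on one path and a chair on the other. Those are the names the paths go by.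

B: Then the open questions. How far apart are the carbon ends in each shape? How far has the ether bond stretched? Which of the two bonds has come further? How high is each barrier?

A: Take the boat geometry for a start. The optimised saddle point shows 2.48 Å for C7-C9 and 2.02 Å for O6-C1 at the boat transition state.

B: And the chair?

A: There the structure has 2.40 Å for C7-C9 and 1.97 Å for O6-C1 at the chair transition state.

B: Lengths alone do not tell me how much of each bond is left. What is the yardstick?

A: For that, by bond order is meant the Wiberg bond order in the IAO basis, at B3LYP-D3(BJ)/def2-SVP. On the boat path, the two forming and breaking bonds have made 45% of their change in bond order on average at the boat transition state. Between the two bonds, at the boat transition state, O6-C1 is further along than C7-C9.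

B: Does the chair show the same sequence?

A: In the calculation, at the chair transition state, O6-C1 is further along than C7-C9. As to the place of the saddle point on the way, the transition state is central in both paths.

B: Good, now the energies. State the convention before any number.

A: The convention: what follows is electronic energy at ωB97M-V/def2-TZVP on geometries from B3LYP-D3(BJ)/def2-SVP in the gas phase wherever nothing else is named, with each barrier counted from the reactant at its lowest located minimum.

B: And the two barriers from that common zero?

A: Computed side by side, from the chair path to the boat path the barrier in electronic energy above the reactant at its lowest located minimum at ωB97M-V/def2-TZVP//B3LYP-D3(BJ)/def2-SVP in the gas phase goes up by 4.8 kcal/mol, from 36.0 kcal/mol to 40.8 kcal/mol.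

B: The verdict, then.

A: On these barriers, the chair path is favoured over the boat path, of the paths computed.

B: Both paths end in one and the same product. What does the energy balance look like?

A: For the overall change, the reaction energy in electronic energy between the separate, relaxed molecules of the two sides at ωB97M-V/def2-TZVP//B3LYP-D3(BJ)/def2-SVP in the gas phase on the chair path, -15.9 kcal/mol, and that on the boat path, -15.9 kcal/mol, are about the same.

B: Then to what sets the saddle points apart, one question at a time. How do the mean shares of bond change compare?

A: Set next to each other, the mean share of their change in bond order that the two forming and breaking bonds have made at the chair transition state, 44%, and that at the boat transition state, 45%, are about the same.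

B: And how evenly do the six changing bonds move?

A: By that measure, the synchronicity at the chair transition state, 0.67, is larger than that at the boat transition state, 0.61.

B: The breaking ether bond?

A: For that bond, O6-C1 at the chair transition state, 1.97 Å, is shorter than that bond at the boat transition state, 2.02 Å.

B: One check on the method. What do the barriers look like at the level of the geometries themselves?

A: There, the barrier in electronic energy above the reactant at its lowest located minimum at B3LYP-D3(BJ)/def2-SVP in the gas phase on the boat path, 33.9 kcal/mol, is higher than that on the chair path, 30.4 kcal/mol.

B: That leaves the forming bond. Does the C7-C9 distance at the transition state go along with the barrier in this pair?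

A: In this pair the lower barrier in electronic energy above the reactant at its lowest located minimum at ωB97M-V/def2-TZVP//B3LYP-D3(BJ)/def2-SVP in the gas phase goes with the shorter C7-C9 distance at the transition state.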